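`CC(=O)[C@@H:1]([O:9][C:5](C)=[O:3])[CH2:8]C(F)(F)F`

Reading the drawing: C1 bears an acetyl group and the acetate oxygen O9. Next door, C8 bears the trifluoromethyl group and H8. The acetate runs from O9 through C5, which carries a methyl group, to the carbonyl oxygen O3. The reaction as drawn: `CC(=O)[C@@H:1]([O:9][C:5](C)=[O:3])[CH2:8]C(F)(F)F>>C[C:5]([OH:3])=[O:9].CC(=O)/[CH:1]=[CH:8]/C(F)(F)F`. As drawn, from left to right, this step is an ester pyrolysis (syn elimination of an acid from a carboxylic or carbonic ester).

From the drawing, H8-O3 forms, H8-C8 breaks and C1-O9 breaks. C8-C1 rises to a double bond, O9-C5 rises to a double bond, and C5-O3 drops to a single bond. The reacting atoms make a ring of six atoms at the transition state.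

The forecaster reasoned that the acetyl group would conjugate with the forming double bond, and, mistakenly, that this would pull the transition state toward a late, product-like place (by Hammond's postulate, a more stable product tends to shift the transition state earlier). It expected the trifluoromethyl group to make H8 more acidic, but that group would also oppose any positive charge on the carbon skeleton. The forecaster judged that these effects would roughly cancel against the step's intrinsic cost, and it inferred a barrier from that balance. The forecaster argued that C1-O9 would change first because O9 would leave readily and the hydrogen transfer to O3 would be the more reluctant part. It also expected a single continuous stage with one energy maximum and no intermediate shelf.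

Two conventions for these notes. Energies are given in electronic energy at B3LYP-D3(BJ)/def2-SVP in the gas phase and a barrier is counted from the minimum at the reactant end of the path, unless something else is named. Bond orders are Wiberg bond orders in the IAO basis and charges are IAO charges.

Look at H8 between C8 and O3, and at C1-O9: the point at 27% of the stretch of the path in which the bonds change has an electronic energy at B3LYP-D3(BJ)/def2-SVP in the gas phase of 30.5 kcal/mol above the minimum at the reactant end of the path, with 1.66 Å for H8-O3 (bond order 0.08), 1.10 Å for H8-C8 (0.80), 1.73 Å for C1-O9 (0.76).

Where does the transition state lie? The transition state comes at 59% of the stretch of the path in which the bonds change. What do the three bonds H8-O3, H8-C8 and C1-O9 look like there? The point at 59% of the stretch of the path in which the bonds change has an electronic energy at B3LYP-D3(BJ)/def2-SVP in the gas phase of 46.0 kcal/mol above the minimum at the reactant end of the path, with 1.25 Å for H8-O3 (bond order 0.40), 1.35 Å for H8-C8 (0.42), 1.94 Å for C1-O9 (0.41). H8-O3, H8-C8 and C1-O9 are about equally far along at the transition state. Regarding its place on the way, the blind forecast that the transition state would be late does not hold: at the transition state the three forming and breaking bonds stand, on average, at 54% of their change in bond order; under 40% counts as early and over 60% as late, so it is central; the per cent of the stretch measures something else, the place on the way.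

Do the bonds change together or one after the other? C1-O9 reaches half of its change at 56% of the stretch of the path in which the bonds change, H8-O3 reaches half of its change at 58% of that stretch and H8-C8 reaches half of its change at 58% of that stretch. As to the sequence, the blind forecast that C1-O9 would change before H8-C8 along the path stays open: the calculation does not settle it. The forecast that the path would run in one stage holds: the path runs in one stage.

On height, the climb comes out as a 50.4 kcal/mol barrier above the minimum at the reactant end of the path, in electronic energy at ωB97M-V/def2-TZVP//B3LYP-D3(BJ)/def2-SVP in the gas phase. Beside it stands a 46.0 kcal/mol barrier above the minimum at the reactant end of the path, in electronic energy at B3LYP-D3(BJ)/def2-SVP in the gas phase. The blind forecast of 44.0 kcal/mol for the barrier in electronic energy above the minimum at the reactant end of the path at B3LYP-D3(BJ)/def2-SVP in the gas phase lies 2.0 kcal/mol under the calculated value and counts as a hit.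

Now H8 and C1-O9 again: the point at 97% of the stretch of the path in which the bonds change has an electronic energy at B3LYP-D3(BJ)/def2-SVP in the gas phase of 30.2 kcal/mol above the minimum at the reactant end of the path, with 0.98 Å for H8-O3 (bond order 0.76), 1.83 Å for H8-C8 (0.07), 2.17 Å for C1-O9 (0.09). At 97% of that stretch the path is not yet at its end: the energy there lies 21.7 kcal/mol above the minimum at the product end of the path. Then comes a reaction energy of 8.5 kcal/mol between the minima at the two ends of the path, in electronic energy at B3LYP-D3(BJ)/def2-SVP in the gas phase.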